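`C#C[CH:9](C[C:6](O)=[O:7])[OH:1]`

I start with the ring. At the saddle point the reacting atoms close a ring of six atoms. I walk round it: C9, H9, C6, O7, H1, O1, and back to C9.

The starting molecule is `C#C[CH:9](C[C:6](O)=[O:7])[OH:1]`. C9 carries the ethynyl group, the hydrogen H9 and the hydroxyl oxygen O1, which holds H1. One methylene group links C9 to C6. C6 is the carbon of the carboxylic acid group, and O7 is its doubly bonded oxygen.

The product is `C#C[C:9](C[CH:6](O)[OH:7])=[O:1]`. I read off what must happen. Two hydrogens move across. C9-H9 breaks. C6-H9 forms. O1-H1 breaks. O7-H1 forms. C9-O1 rises to a double bond. C6-O7 drops to a single bond. The alcohol carbon becomes a ketone carbon, and the acid carbon ends with two hydroxyl groups and a hydrogen. All of it is written as one step: `C#C[CH:9](C[C:6](O)=[O:7])[OH:1]>>C#C[C:9](C[CH:6](O)[OH:7])=[O:1]`.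

Now I need energies, and I fix the convention before any of them: energies are given in electronic energy at B3LYP-D3(BJ)/def2-SVP in the gas phase, unless something else is named, and a barrier is counted from the minimum at the reactant end of the path. The saddle point and the minima on both sides were optimised at that level, and every other level is a single point on those geometries.

How high is the barrier at the geometry's own level? How high at the others? What separates the two minima?

I take the barrier at all four levels in one go: on the geometries optimised at B3LYP-D3(BJ)/def2-SVP, the saddle point's and those of the minima on both sides, the barrier in electronic energy above the minimum at the reactant end of the path in the gas phase comes to 66.7 kcal/mol at B3LYP-D3(BJ)/def2-SVP, 67.7 kcal/mol at B3LYP/def2-SVP, 72.9 kcal/mol at M06-2X/def2-TZVP and 72.4 kcal/mol at ωB97M-V/def2-TZVP.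

The two levels that share the small basis set are done. Next I take the two with the other basis set, each set against the geometry's own level. For the one, going from B3LYP-D3(BJ)/def2-SVP to M06-2X/def2-TZVP//B3LYP-D3(BJ)/def2-SVP, in electronic energy in the gas phase, raises the barrier, counted from the minimum at the reactant end of the path, by 6.2 kcal/mol. For the other, going from B3LYP-D3(BJ)/def2-SVP to ωB97M-V/def2-TZVP//B3LYP-D3(BJ)/def2-SVP, in electronic energy in the gas phase, raises the barrier, counted from the minimum at the reactant end of the path, by 5.8 kcal/mol.

The product side is still open. At the geometry's own level the calculation finds a reaction energy in electronic energy between the minima at the two ends of the path at B3LYP-D3(BJ)/def2-SVP in the gas phase that comes to 15.8 kcal/mol. With the dispersion term left off, I get a reaction energy in electronic energy between the minima at the two ends of the path at B3LYP/def2-SVP//B3LYP-D3(BJ)/def2-SVP in the gas phase that comes to 15.7 kcal/mol. Then comes a reaction energy in electronic energy between the minima at the two ends of the path at M06-2X/def2-TZVP//B3LYP-D3(BJ)/def2-SVP in the gas phase that comes to 16.1 kcal/mol. The fourth entry is a reaction energy in electronic energy between the minima at the two ends of the path at ωB97M-V/def2-TZVP//B3LYP-D3(BJ)/def2-SVP in the gas phase that comes to 16.4 kcal/mol.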